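`CC(=O)[C:5](C)=[N+:7]=[N-:2].FC(F)[C:1]#[CH:3]>>CC(=O)[C@:5]1(C)[N:7]=[N:2][CH:3]=[C:1]1C(F)F`

`CC(=O)[C:5](C)=[N+:7]=[N-:2].COC(=O)C[C:1]#[CH:3]>>COC(=O)C[C:1]1=[CH:3][N:2]=[N:7][C@:5]1(C)C(C)=O`

Read from left to right, both reactions drawn here are of one class: each is a 1,3-dipolar cycloaddition of a diazo compound to an alkyne.

The single change between the two: the group on C1 of the alkyne. The difluoromethyl member has a difluoromethyl group there; the (methoxycarbonyl)methyl member has a methylene carbon bonded to C1, and that methylene bears a methyl ester group. This group sits directly on a reacting atom, C1. The ester carbonyl of the (methoxycarbonyl)methyl member is one carbon further off.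

The rest is shared. The diazo compound is the same in both members: C5 bears a methyl group and an acetyl group and is double-bonded to N7, with N2 at the end of the chain. Each alkyne is terminal, with C1 triple-bonded to C3 and a hydrogen on C3.

Two bonds form in both members, C5-C1 and N2-C3. C5-N7 drops to a single bond. C1-C3 drops to a double bond. Nothing breaks outright.

Each product has a ring of five atoms: C5, N7, N2, C3 and C1. N7 and N2 are double-bonded in the ring. C5 keeps its methyl and acetyl groups as a ring carbon with no hydrogen, and the changed group stays on C1, right beside C5.

The geometries come from B3LYP-D3(BJ)/def2-SVP for both kinds of energy, the harmonic frequencies from the same level; every barrier below is computed at B3LYP-D3(BJ)/def2-SVP in the gas phase; which barrier is the lower is said only for gaps over 1.0 kcal/mol; both members' barriers are counted from the separated molecules; a free energy here means 298.15 K and an ideal gas at 1 atm for every molecule; the free energy, unlike the electronic energy, counts that two separate molecules give up free motion to reach one saddle point.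

In electronic energy the barrier is 9.4 kcal/mol for the difluoromethyl member and 9.9 kcal/mol for the (methoxycarbonyl)methyl member; the gap, 0.5 kcal/mol, is too close to call.

In free energy one finds a barrier of 23.8 kcal/mol for the difluoromethyl member and of 25.4 kcal/mol for the (methoxycarbonyl)methyl member; between the two lies a gap of 1.6 kcal/mol, the difluoromethyl member being the lower.

The difluoromethyl member's barrier moves by +14.4 kcal/mol from electronic energy to free energy, the (methoxycarbonyl)methyl member's by +15.5 kcal/mol: the gap (the (methoxycarbonyl)methyl member's barrier less the difluoromethyl member's) goes from +0.5 kcal/mol to +1.6 kcal/mol and so moves by 1.1 kcal/mol.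

With 327 pairs of 313 reactions of this class counted, barriers move by 12.8 kcal/mol in the median, gaps by 0.6 kcal/mol, each taken without its sign; in eight of ten pairs the gap moves by 1.1 kcal/mol at most; the order that is called in electronic energy, in 226 pairs, stands in free energy in 196, is turned round in none and is too close to call in 30; this pair is among those counted.

Where a further pair of the class comes in, the estimate of the gap in free energy is the gap in electronic energy, to within 1.1 kcal/mol in eight cases of ten; against a gap's 0.6 kcal/mol, a barrier's own median move is 12.8 kcal/mol: twice as much or more; the 1.1 kcal/mol comes from the spread of the gaps' moves and says nothing of the error of the harmonic treatment.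

This pair's gap moves by 1.1 kcal/mol, within the allowance of 1.1 kcal/mol; in electronic energy the two are too close to call; in free energy the difluoromethyl member has the lower barrier.

How often such an estimate holds was counted on some computed cases of the class; for further cases it may hold less often.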